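`C[CH2:2]/[CH:1]=[CH:7]\[CH:10]=[CH:4]/[C:5](c1ccccc1)=[CH2:3]`

Question: which number is the barrier of this hydrogen shift, and how does that number move with the kind of energy, the level of theory and the medium?

C2 is a saturated carbon that carries a methyl group and the hydrogen H2, and it is joined to C1. From C1 the chain runs through three double bonds, C1-C7, C10-C4 and C5-C3. C5 carries a phenyl group, and C3 is a methylene end. The step as drawn is `C[CH2:2]/[CH:1]=[CH:7]\[CH:10]=[CH:4]/[C:5](c1ccccc1)=[CH2:3]>>C\[CH:2]=[CH:1]/[CH:7]=[CH:10]\[CH:4]=[C:5](\c1ccccc1)[CH3:3]`. H2-C2 breaks, and H2-C3 forms. The bonds C2-C1, C7-C10 and C4-C5 each rise to a double bond. The bonds C1-C7, C10-C4 and C5-C3 each drop to a single bond.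

As drawn, from left to right, this step is a [1,7]-sigmatropic hydrogen shift.

The forecaster reasoned that the chain should coil into a helix and bring C2 and C3 close. It expected the hydrogen to pass over the face of the pi system in an antarafacial mode. The forecaster thought that the methyl group on C2 should slightly weaken the breaking bond. It expected the phenyl group on C5 to help at the receiving end. The forecaster argued that more alkyl substitution and extended conjugation should stabilise the product. It expected the step to run downhill.

The level is ωB97M-V/def2-TZVP//B3LYP-D3(BJ)/def2-SVP in the gas phase and the energies are given in electronic energy, unless something else is named; a barrier is counted from the reactant at its lowest located minimum.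

The calculation arrives at a barrier of 24.4 kcal/mol in electronic energy above the reactant at its lowest located minimum at ωB97M-V/def2-TZVP//B3LYP-D3(BJ)/def2-SVP in the gas phase. The blind forecast of 24.0 kcal/mol for the barrier in electronic energy above the reactant at its lowest located minimum at ωB97M-V/def2-TZVP//B3LYP-D3(BJ)/def2-SVP in the gas phase lies 0.4 kcal/mol under the calculated value and counts as a hit.

The next kind of energy brings a barrier of 21.7 kcal/mol in electronic energy with zero-point energy above the reactant at its lowest located minimum at ωB97M-V/def2-TZVP//B3LYP-D3(BJ)/def2-SVP in the gas phase. Enthalpy comes out as a barrier of 20.9 kcal/mol in enthalpy above the reactant at its lowest located minimum at ωB97M-V/def2-TZVP//B3LYP-D3(BJ)/def2-SVP in the gas phase. Free energy then stands at a barrier of 24.0 kcal/mol in free energy (harmonic, 1 atm) above the reactant at its lowest located minimum at ωB97M-V/def2-TZVP//B3LYP-D3(BJ)/def2-SVP in the gas phase. The Grimme treatment of the soft vibrations gives a barrier of 23.0 kcal/mol in free energy (low modes after Grimme, 1 atm) above the reactant at its lowest located minimum at ωB97M-V/def2-TZVP//B3LYP-D3(BJ)/def2-SVP in the gas phase. The standard state of a free energy for dissolved species is the fixed concentration to which every species is referred, in place of a fixed gas pressure. On the molar standard state the harmonic treatment gives a barrier of 24.0 kcal/mol in free energy (harmonic, 1 M) above the reactant at its lowest located minimum at ωB97M-V/def2-TZVP//B3LYP-D3(BJ)/def2-SVP in the gas phase.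

The functional and basis set come next. Keeping the structures of the saddle point and of the minima on both sides as B3LYP-D3(BJ)/def2-SVP gave them, the barrier in electronic energy above the reactant at its lowest located minimum in the gas phase is 18.0 kcal/mol at B3LYP-D3(BJ)/def2-SVP, 21.9 kcal/mol at M06-2X/6-311+G(d,p), 21.2 kcal/mol at M06-2X/6-31G(d), 20.4 kcal/mol at ωB97X-D/def2-SVP and 24.4 kcal/mol at ωB97M-V/def2-TZVP.

A continuum medium stands last. Going from the gas phase to the SMD (solvation model based on density) continuum model of acetonitrile at B3LYP-D3(BJ)/def2-SVP, in electronic energy, moves the barrier, counted from the reactant at its lowest located minimum, by 0.2 kcal/mol, which counts as about the same.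

The step leads on to the product. The path ends with a -5.5 kcal/mol reaction energy in electronic energy between the minima at the two ends of the path at ωB97M-V/def2-TZVP//B3LYP-D3(BJ)/def2-SVP in the gas phase. The relaxed molecules show a -4.2 kcal/mol reaction energy in electronic energy between the separate, relaxed molecules of the two sides at ωB97M-V/def2-TZVP//B3LYP-D3(BJ)/def2-SVP in the gas phase. The blind forecast of -7.0 kcal/mol for the reaction energy in electronic energy between the separate, relaxed molecules of the two sides at ωB97M-V/def2-TZVP//B3LYP-D3(BJ)/def2-SVP in the gas phase lies 2.8 kcal/mol under the calculated value.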